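A: The forecaster's first thought went to the ring in this drawing: `CC(C)[C:4]1=[C:1](C(F)(F)F)[CH2:2][S:9](=O)(=O)[CH2:5]1>>CC(C)[C:4]([C:1](C(F)(F)F)=[CH2:2])=[CH2:5].O=[S:9]=O`. The forecaster thought the ring would give up S9 with its two oxygens as sulfur dioxide, in one single event.

B: The step drawn here, read from left to right, is a cheletropic loss of sulfur dioxide from a 3-sulfolene to a diene. What sits where on the left side?

A: The ring has five atoms. C1 bears the trifluoromethyl group and C4 bears the isopropyl group, and the double bond joins C1 to C4. C2 and C5 are the two methylene carbons bonded to S9. On the right side C1 and C4 are the inner carbons of the diene, C2 and C5 are its methylene ends, and sulfur dioxide stands apart.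

B: How did the forecaster picture the electrons moving?

A: The forecaster reasoned that the electrons of C2-S9 and C5-S9 would feed new pi bonds at C2-C1 and C4-C5. It expected the C1-C4 double bond to relax to a single bond.

B: What did it make of the substituents?

A: The forecaster argued that the trifluoromethyl group would make the new pi bond at C2-C1 less willing to form. It expected C2-S9 to stand longer than C5-S9 at the saddle point. The forecaster reasoned that the two groups would stand close across C1-C4 in the diene at some cost. It expected that cost to keep the barrier from dropping.

B: And where should the saddle point sit along the path?

A: The forecaster reasoned that both bonds would have to stretch a good way before the growing pi system could compensate. It expected a central transition state, with both distances past a normal bond and short of separation.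

B: What does the calculation locate?

A: A saddle point with a single imaginary frequency of 302i cm-1, and the path runs in one stage. C2-S9 makes up 48% of the stretching of the two breaking bonds in the imaginary mode, and C5-S9 makes up 52% of the stretching of the two breaking bonds in the imaginary mode.

B: Take the distances one bond at a time.

A: The calculation has C2-S9 at 1.84 Å at the reactant end of the path and C2-S9 at 2.43 Å at the transition state. The forecast of 2.42 Å for C2-S9 came out 0.01 Å too short, which counts as a hit.

B: And C5-S9?

A: The optimised structure has C5-S9 at 1.83 Å at the reactant end of the path and C5-S9 at 2.22 Å at the transition state. The forecast of 2.36 Å for C5-S9 came out 0.14 Å too long, which counts as a hit.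

B: Which scale comes next?

A: For what comes next, the bond orders are of Wiberg's kind, in the IAO basis and the charges are IAO charges, at B3LYP-D3(BJ)/def2-SVP.

B: What does the saddle point look like on that scale?

A: The two bonds to sulfur show C2-S9 with a bond order of 0.28 at the transition state and C5-S9 with a bond order of 0.39. The carbon chain shows C2-C1 with a bond order of 1.43, C4-C5 with a bond order of 1.35 and C1-C4 with a bond order of 1.39. At the sulfur atom the calculation has a charge of 1.93 e on S9 at the reactant end of the path beside a charge of 1.52 e on S9 at the transition state.

B: How far along does that put each bond?

A: C2-S9 stands at 62% of its change in bond order, and C5-S9 stands at 50% of its change in bond order. The two breaking bonds have made 56% of their change in bond order on average, with a synchronicity of 0.89 at the transition state. The blind forecast that the transition state would be central holds: the saddle point is central.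

B: Now the energies. How are they counted?

A: Barriers are counted from the minimum at the reactant end of the path; unless something else is named they are given in electronic energy with zero-point energy, in the gas phase, at ωB97M-V/def2-TZVP//B3LYP-D3(BJ)/def2-SVP.

B: What separates the two ends of the path?

A: The step carries an 11.3 kcal/mol reaction energy in electronic energy with zero-point energy between the minima at the two ends of the path at ωB97M-V/def2-TZVP//B3LYP-D3(BJ)/def2-SVP in the gas phase.

B: And how high is the climb between them?

A: On the geometries optimised at B3LYP-D3(BJ)/def2-SVP, the saddle point's and those of the minima on both sides, the barrier in electronic energy with zero-point energy above the minimum at the reactant end of the path in the gas phase comes to 18.9 kcal/mol at B3LYP-D3(BJ)/def2-SVP, 22.6 kcal/mol at B3LYP/6-31G(d), 28.8 kcal/mol at M06-2X/6-31G(d), 28.3 kcal/mol at ωB97X-D/def2-SVP and 33.5 kcal/mol at ωB97M-V/def2-TZVP. The blind forecast of 33.0 kcal/mol for the barrier in electronic energy with zero-point energy above the minimum at the reactant end of the path at ωB97M-V/def2-TZVP//B3LYP-D3(BJ)/def2-SVP in the gas phase came out 0.5 kcal/mol too low, which counts as a hit.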